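Start with the groups in `COC[C:6]#[N+:8][CH2-:3].CCN(C)[C:9]#[N:7]>>CCN(C)[C:9]1=[N:7][CH2:3][N:8]=[C:6]1COC`: C6 carries a methoxymethyl group, C3 is a methylene end with two hydrogens, and C9 carries a nitrogen with an ethyl and a methyl group. N7 is the open end of the cyano group. The step drawn here, read from left to right, is a 1,3-dipolar cycloaddition of a nitrile ylide to a cyano group. Partner A is `[CH2-:3][N+:8]#[C:6]COC`, which bears C3, C6 and N8, and partner B is `CCN(C)[C:9]#[N:7]`, which bears N7 and C9.

Which bonds have to form? Two bonds form, C6-C9 and C3-N7. The product holds a ring of five atoms. C9-N7 and C6-N8, drawn triple on the left, are drawn double on the right.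

How long are the new bonds at the saddle point? The optimised structure has C6-C9 at 2.40 Å and C3-N7 at 2.29 Å at the transition state. The path ends with a C6-C9 distance of 1.51 Å at the product end of the path and a C3-N7 distance of 1.44 Å.

Has one new bond come further than the other? The bond orders are of Wiberg's kind, in the IAO basis and the charges are IAO charges, at B3LYP-D3(BJ)/def2-SVP. On this measure, the bond order of C6-C9 at the transition state, 0.23, and that of C3-N7, 0.23, are about the same, and at the transition state, C6-C9 and C3-N7 are about equally far along. The bonds already in place have a bond order of 2.47 for C9-N7 at the transition state and a bond order of 1.54 for C3-N8.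

Where between the two ends does this structure lie? On average the two forming bonds stand at 22% of their change in bond order, and the saddle point is early.

Does the path stop at an intermediate on the way? The path runs in one stage.

Which partner gives electrons? Partner A has given up 0.14 e of charge at the transition state, and partner B has taken up 0.14 e of charge at the transition state.

How high is the climb? The setting, unless another is named: free energy (harmonic, 1 atm), ωB97M-V/def2-TZVP//B3LYP-D3(BJ)/def2-SVP, the gas phase, with a barrier measured from the complex of the two partners. The calculation finds a 17.4 kcal/mol barrier at ωB97M-V/def2-TZVP//B3LYP-D3(BJ)/def2-SVP in the gas phase, in free energy (harmonic, 1 atm), above the complex of the two partners.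

What does it cost to bend each partner into shape, and what comes back from their contact? The 11.4 kcal/mol of electronic energy to distort partner A, the 9.9 kcal/mol of electronic energy to distort partner B and the electronic interaction energy of -15.1 kcal/mol between them add up to the barrier of 6.2 kcal/mol in electronic energy above the separated molecules at B3LYP-D3(BJ)/def2-SVP in the gas phase.

Where does the step end? The path closes with a -54.3 kcal/mol reaction energy at ωB97M-V/def2-TZVP//B3LYP-D3(BJ)/def2-SVP in the gas phase, in free energy (harmonic, 1 atm), between the minima at the two ends of the path.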